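For the step `C[S@:2](=[O:7])[S:1][CH2:8]C#N>>C[S:2][OH:7].N#C[CH:8]=[S:1]`, what barrier does each level of theory give on one set of optimised geometries, and how far do those barriers lie from the barrier at the geometry's own level?

H8-O7 has to be made, while H8-C8 and S1-S2 have to be broken. The hydrogen H8 therefore passes from C8 to O7. S1 parts from S2, which keeps its methyl group and ends up in `C[S:2][OH:7]`; S1 stays on C8, which keeps its cyano group and ends up in `N#C[CH:8]=[S:1]`. In the drawn structures, C8-S1 rises to a double bond and S2-O7 drops to a single bond. The step drawn here, read from left to right, is a syn elimination of a thiosulfinate over five centres, giving a thiocarbonyl compound and a sulfenic acid. At the saddle point, the reacting atoms H8, O7, S2, S1 and C8 form a ring of five atoms.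

The saddle point and the minima on both sides were optimised at B3LYP-D3(BJ)/def2-SVP in gas phase, and every other level in this answer is a single point on those geometries. Two questions are open. How high is the saddle point at each level? How far does each single point stand from the geometry's own level?

Barriers are counted from the reactant at its lowest located minimum; unless something else is named they are given in electronic energy, in the gas phase, at B3LYP-D3(BJ)/def2-SVP. For the optimised structures themselves, the calculation finds a barrier in electronic energy above the reactant at its lowest located minimum at B3LYP-D3(BJ)/def2-SVP in the gas phase that comes to 12.9 kcal/mol. The first single point changes the basis set and gives a barrier in electronic energy above the reactant at its lowest located minimum at B3LYP-D3(BJ)/6-31G(d)//B3LYP-D3(BJ)/def2-SVP in the gas phase that comes to 17.1 kcal/mol. A second single point, with another functional on the basis set of the geometry, gives a barrier in electronic energy above the reactant at its lowest located minimum at ωB97X-D/def2-SVP//B3LYP-D3(BJ)/def2-SVP in the gas phase that comes to 15.5 kcal/mol. The third changes both the functional and the basis set, and it yields a barrier in electronic energy above the reactant at its lowest located minimum at ωB97M-V/def2-TZVP//B3LYP-D3(BJ)/def2-SVP in the gas phase that comes to 22.1 kcal/mol.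

What separates the two sides of the step, reactant on the left and the pair of products on the right? The optimised structures give a reaction energy of 20.6 kcal/mol in electronic energy between the separate, relaxed molecules of the two sides at B3LYP-D3(BJ)/def2-SVP in the gas phase. The first single point yields a reaction energy of 22.9 kcal/mol in electronic energy between the separate, relaxed molecules of the two sides at B3LYP-D3(BJ)/6-31G(d)//B3LYP-D3(BJ)/def2-SVP in the gas phase. From the second comes a reaction energy of 18.3 kcal/mol in electronic energy between the separate, relaxed molecules of the two sides at ωB97X-D/def2-SVP//B3LYP-D3(BJ)/def2-SVP in the gas phase. The third gives a reaction energy of 26.6 kcal/mol in electronic energy between the separate, relaxed molecules of the two sides at ωB97M-V/def2-TZVP//B3LYP-D3(BJ)/def2-SVP in the gas phase.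

Now the barriers once again, each single point against the geometry's own level, in the same order. Set against B3LYP-D3(BJ)/def2-SVP, B3LYP-D3(BJ)/6-31G(d)//B3LYP-D3(BJ)/def2-SVP raises the barrier, counted from the reactant at its lowest located minimum, by 4.2 kcal/mol, both in electronic energy in the gas phase. For the second single point, set against B3LYP-D3(BJ)/def2-SVP, ωB97X-D/def2-SVP//B3LYP-D3(BJ)/def2-SVP raises the barrier, counted from the reactant at its lowest located minimum, by 2.6 kcal/mol, both in electronic energy in the gas phase. For the third, set against B3LYP-D3(BJ)/def2-SVP, ωB97M-V/def2-TZVP//B3LYP-D3(BJ)/def2-SVP raises the barrier, counted from the reactant at its lowest located minimum, by 9.2 kcal/mol, both in electronic energy in the gas phase.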